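`CC[C@H:8]1[CH:3]=[CH:9][O:5]1`

An ethyl group and one hydrogen sit on C8 in the step `CC[C@H:8]1[CH:3]=[CH:9][O:5]1>>CC/[CH:8]=[CH:3]/[CH:9]=[O:5]`. The step drawn here, read from left to right, is a four-electron ring opening of a 2H-oxete. The reactant is a four-membered ring of C8, C3, C9 and O5, with O5 bridging C8 and C9 and a double bond between C3 and C9. C3 and C9 each carry one hydrogen, and C8 is a stereocentre. The product is an open-chain unsaturated aldehyde, with the ethyl group and the aldehyde group trans across its carbon-carbon double bond, and it has no stereocentre. O5-C8 breaks. O5-C9 rises to a double bond, the carbonyl of the aldehyde. C3-C8 rises to a double bond, and C9-C3 drops to a single bond. Each barrier stands above the reactant at its lowest located minimum; the geometries are those optimised in the gas phase, and a solvent model enters by single-point energies on them; the level is B3LYP-D3(BJ)/def2-SVP throughout, and the kind of energy is electronic. This step's barrier is 23.3 kcal/mol in the gas phase and 22.3 kcal/mol in a conductor-like polarizable continuum model of toluene: the change of medium shifts the barrier by -1.0 kcal/mol. Among the steps counted for the class, 318 in all, this change of medium moves the barrier by -0.9 kcal/mol in the median; -1.3 kcal/mol to -0.4 kcal/mol covers eight of ten steps; this step, itself counted, lies within that span. When a further step of the class is taken up, the estimate of the barrier in the conductor-like model of toluene is the value in the gas phase less 0.9 kcal/mol; the margin that goes with the estimate is 0.5 kcal/mol, the span's greatest distance from the median; the margin tells how well the one medium's barrier can stand in for the other's, nothing on the continuum model's accuracy; at 0.5 kcal/mol the margin is over half of the median's 0.9 kcal/mol: the rule says which way the barrier shifts rather than how far. Carried out on this step, the rule gives 23.3 kcal/mol less 0.9 kcal/mol, that is 22.4 kcal/mol, and the calculation in the conductor-like model of toluene has 22.3 kcal/mol, and that leaves 0.1 kcal/mol, inside the margin; without the 0.9 kcal/mol of the rule the gap is 1.0 kcal/mol.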